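Look at the two molecules as drawn before you think of any energy. The diene `C[C:5]1=[CH:3]C[CH:8]=[CH:1]1` is a five-membered ring; its four reacting carbons run C3, C5, C1, C8, and C5 bears a methyl group. The other molecule, `[CH2:9]=[C:6](Br)C=O`, has a methylene end, C9, and next to it C6, which bears a bromine atom and an aldehyde group. What has to happen? C3-C9 forms and C8-C6 forms. C3-C5, C1-C8 and C9-C6 each drop to a single bond, while C5-C1 rises to a double bond. The product is `CC1=C[C@@H]2C[C@H]1C[C@]2(Br)C=O`, and the reacting atoms form a ring of six atoms at the endo transition state, where the aldehyde's carbonyl group is s-cis to the reacting C9-C6 double bond.

How high would you put the climb from the drawings alone? The forecaster reasoned that the ring keeps the diene in its reactive shape, so that no cost of turning would be paid. It thought that the methyl group and the aldehyde group should both help the pairing. The bromine atom on C6 was expected to give an electronic gain and to take part of it back. For the reaction energy, the forecaster argued that trading two pi bonds for two sigma bonds in a bicyclic frame should release a good deal of energy.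

Now you need a convention: the level is ωB97M-V/def2-TZVP//B3LYP-D3(BJ)/def2-SVP in the gas phase and the energies are given in electronic energy, unless something else is named; a barrier is counted from the separated molecules. For this saddle point the calculation gives an 8.7 kcal/mol barrier in electronic energy above the separated molecules at ωB97M-V/def2-TZVP//B3LYP-D3(BJ)/def2-SVP in the gas phase. On the climb, the blind forecast of 14.0 kcal/mol for the barrier in electronic energy above the separated molecules at ωB97M-V/def2-TZVP//B3LYP-D3(BJ)/def2-SVP in the gas phase lies 5.3 kcal/mol over the calculated value. The blind forecast of -29.0 kcal/mol for the reaction energy in electronic energy between the separate, relaxed molecules of the two sides at ωB97M-V/def2-TZVP//B3LYP-D3(BJ)/def2-SVP in the gas phase lies 4.4 kcal/mol over the calculated value.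

What do other levels say of the same geometries? You find that keeping the structures of the saddle point and of the minima on both sides as B3LYP-D3(BJ)/def2-SVP gave them, the barrier in electronic energy above the separated molecules in the gas phase is 1.5 kcal/mol at B3LYP-D3(BJ)/def2-SVP, 1.0 kcal/mol at B3LYP-D3(BJ)/6-31G(d), 4.3 kcal/mol at M06-2X/6-31G(d) and 8.7 kcal/mol at ωB97M-V/def2-TZVP. Against the geometry's own level, in electronic energy in the gas phase, the change from B3LYP-D3(BJ)/def2-SVP to B3LYP-D3(BJ)/6-31G(d)//B3LYP-D3(BJ)/def2-SVP moves the barrier, counted from the separated molecules, by 0.4 kcal/mol, which counts as about the same. With the other functional, in electronic energy in the gas phase, the change from B3LYP-D3(BJ)/def2-SVP to M06-2X/6-31G(d)//B3LYP-D3(BJ)/def2-SVP raises the barrier, counted from the separated molecules, by 2.9 kcal/mol.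

And a medium around the molecules? For the first toluene model, going from the gas phase to a conductor-like polarizable continuum model of toluene at B3LYP-D3(BJ)/def2-SVP, in electronic energy, moves the barrier, counted from the separated molecules, by 0.7 kcal/mol, which counts as about the same. For the second, going from the gas phase to the SMD (solvation model based on density) continuum model of toluene at B3LYP-D3(BJ)/def2-SVP, in electronic energy, raises the barrier, counted from the separated molecules, by 1.6 kcal/mol. Turning to acetonitrile, going from the gas phase to a conductor-like polarizable continuum model of acetonitrile at B3LYP-D3(BJ)/def2-SVP, in electronic energy, raises the barrier, counted from the separated molecules, by 1.4 kcal/mol. Finally, going from the gas phase to the SMD (solvation model based on density) continuum model of acetonitrile at B3LYP-D3(BJ)/def2-SVP, in electronic energy, raises the barrier, counted from the separated molecules, by 2.1 kcal/mol.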